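`C[C:5](=[O:3])[C:9](C(F)(F)F)=[C:2]=[O:10].CO[C:4]#[CH:1]>>CO[c:4]1[o:3][c:5](C)[c:9](C(F)(F)F)[c:2](=[O:10])[cH:1]1`

`C[C:5](=[O:3])[C:9](C(F)(F)F)=[C:2]=[O:10].C[C:4]#[CH:1]>>C[c:5]1[o:3][c:4](C)[cH:1][c:2](=[O:10])[c:9]1C(F)(F)F`

The two reactions drawn here belong to one class: read from left to right, each is a [4+2] cycloaddition of an alpha-oxoketene with an alkyne to a 4H-pyran-4-one.

Same in both reactions: the alpha-oxoketene. C2 is double-bonded to O10 and to C9, and C9 carries the trifluoromethyl group and the acetyl carbon C5, which holds a methyl group and the carbonyl oxygen O3. Also the same: the partner is a terminal alkyne, with C4 triple-bonded to C1 and a hydrogen on C1. Two bonds form in each reaction, O3-C4 and C2-C1, and no bond is drawn as breaking. Around the new ring, O3-C5 drops to a single bond, C9-C2 drops to a single bond, C5-C9 rises to a double bond, and C4-C1 drops to a double bond. The one group that changes sits on C4: the methoxy member has a methoxy group there, attached through its oxygen, and the methyl member has a methyl group. Note for later: C4 gains a bond, so this group stands directly on a reacting atom. Each product is a six-membered ring made of O3, C4, C1, C2, C9 and C5, with O10 as the ketone oxygen on C2, the trifluoromethyl group on C9, a methyl group on C5 and a hydrogen on C1.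

The geometries come from B3LYP-D3(BJ)/def2-SVP for both kinds of energy, the harmonic frequencies from the same level; gaps of 1.0 kcal/mol or less are left uncalled; every barrier below is computed at B3LYP-D3(BJ)/def2-SVP in the gas phase; a barrier means, for both members, the height above the separated molecules; the free energies are for 298.15 K, each molecule taken as an ideal gas at 1 atm; from two separated molecules a barrier in free energy also counts the free motion that is lost when the two move as one at the saddle point, which the electronic energy leaves out.

For the methoxy member the barrier in electronic energy is 2.9 kcal/mol, for the methyl member it is 12.0 kcal/mol; the gap is 9.1 kcal/mol, and the lower barrier is the methoxy member's.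

The methoxy member comes to a barrier of 15.9 kcal/mol in free energy, the methyl member to one of 24.3 kcal/mol; the methoxy member's is the lower by 8.4 kcal/mol.

From electronic energy to free energy the methoxy member's barrier moves by +13.0 kcal/mol and the methyl member's by +12.3 kcal/mol; with its sign, as the methyl member's barrier less the methoxy member's, the gap reads +9.1 kcal/mol and then +8.4 kcal/mol: a move of 0.7 kcal/mol.

Over 299 counted pairs, made of 216 reactions of this class, 12.7 kcal/mol is the median size of a barrier's move and 0.5 kcal/mol that of a gap's; eight of ten gaps move by 0.8 kcal/mol or less; counted over the 196 pairs whose gap is called in electronic energy: the same order in free energy in 170, the other order in none, too close to call in 26; the count takes in this pair too.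

As for a further pair of this class, what the gap is in electronic energy serves as the estimate in free energy, and eight of ten stay within 0.8 kcal/mol of that; a single barrier is another matter: its median move, 12.7 kcal/mol, is at least twice the gap's, 0.5 kcal/mol; what is counted is what the change of the kind of energy does to a pair's gap, not the error of the harmonic treatment.

For this pair the gap's move is 0.7 kcal/mol: within the 0.8 kcal/mol that covers eight cases of ten; and the order stands: the lower barrier is the methoxy member's in electronic energy and in free energy.

How often such an estimate holds was counted on some computed cases of the class; for further cases it may hold less often.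

Outside that comparison, on the same geometries, the more reliable ωB97M-V/def2-TZVP gives electronic barriers of 9.4 kcal/mol for the methoxy member and 19.1 kcal/mol for the methyl member.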